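Can you walk me through this step, from the drawing to the height of the barrier?

Gladly, and we start with the drawing: `C[S@@:6]([CH2:4][C:7](Cl)=[CH2:2])=[N:8]C(=O)C(F)(F)F>>C[S:6][N:8](C(=O)C(F)(F)F)[CH2:2][C:7](Cl)=[CH2:4]`. Take the left side atom by atom. S6 has three neighbours: a methyl group, the methylene carbon C4, and N8, which it holds by a double bond. N8 carries the trifluoroacetyl group. C4 is joined to C7, C7 bears the chlorine, and C7 is double-bonded to the terminal methylene carbon C2. Now the right side. S6 keeps its methyl group and has a single bond to N8, and N8 is bonded to C2 and keeps the trifluoroacetyl group. The chlorine stays on C7. Reading the two sides against each other, C2-N8 forms and C4-S6 breaks, while C2-C7 drops to a single bond and C7-C4 rises to a double bond.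

As drawn, from left to right, this step is a [2,3] rearrangement of an allyl sulfilimine to an N-allyl sulfenamide.

Before any number, ask what one would expect from these structures alone. The forecaster reasoned that the trifluoroacetyl group would make N8 a weaker nucleophile and raise the barrier. It reasoned that the strength of the carbon-sulfur bond would add to the climb. The forecaster expected C2-N8 to lead because a lone pair of N8 would attack the pi bond at C2. It expected C4-S6 to be largely intact at that stage. The forecaster reasoned that the step would be strongly exothermic. It reasoned that the transition state would therefore sit early. The forecaster pictured a single transition state with a smooth descent behind it and no intermediate on the way.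

Now leave the expectations and follow the path itself. For the numbers, here the level is B3LYP-D3(BJ)/def2-SVP in the gas phase, energies are told in electronic energy and a barrier is measured from the minimum at the reactant end of the path, save where something else is named. Bond orders are Wiberg bond orders in the IAO basis.

Watch C2-N8 and C4-S6: once 25% of the stretch of the path in which the bonds change lies behind, the electronic energy at B3LYP-D3(BJ)/def2-SVP in the gas phase has come to 7.3 kcal/mol above the minimum at the reactant end of the path; C2-N8 measures 2.57 Å (bond order 0.08), C4-S6 measures 2.03 Å (0.74).

Where does the transition state lie? The transition state lies at 50% of the stretch of the path in which the bonds change.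

For the climb to it, the calculation yields a barrier of 23.5 kcal/mol in electronic energy above the minimum at the reactant end of the path at ωB97M-V/def2-TZVP//B3LYP-D3(BJ)/def2-SVP in the gas phase. Beside that stands a barrier of 11.4 kcal/mol in electronic energy above the minimum at the reactant end of the path at B3LYP-D3(BJ)/def2-SVP in the gas phase. The blind forecast of 22.0 kcal/mol for the barrier in electronic energy above the minimum at the reactant end of the path at B3LYP-D3(BJ)/def2-SVP in the gas phase turned out 10.6 kcal/mol too high.

The blind forecast that the transition state would be early holds: judged by how far the bond changes have come, the transition state is early.

Do C4-S6 and C2-N8 change together or one after the other? The forecast that C2-N8 would change before C4-S6 along the path does not hold: along the path C4-S6 changes before C2-N8. In numbers, C4-S6 has made half of its change by 49% of the stretch of the path in which the bonds change, and C2-N8 has made half of its change by 66% of that stretch.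

And what is the shape of the path? The blind forecast that the path would run in one stage holds: the path has a single stage.

Now take C2-N8 again, with C4-S6 beside it: once 76% of the stretch of the path in which the bonds change lies behind, the electronic energy at B3LYP-D3(BJ)/def2-SVP in the gas phase has come to 4.8 kcal/mol above the minimum at the reactant end of the path; C2-N8 measures 1.88 Å (bond order 0.64), C4-S6 measures 2.64 Å (0.17).

The point at 76% of that stretch is not the path's end: its energy stands 29.3 kcal/mol above the minimum at the product end of the path. The calculation gives a -24.5 kcal/mol reaction energy in electronic energy between the minima at the two ends of the path at B3LYP-D3(BJ)/def2-SVP in the gas phase. The def2-SVP basis is too small for the bonds of oxidised sulfur. With the geometries unchanged, a better level, ωB97M-V/def2-TZVP, gives this step a reaction energy of -15.8 kcal/mol.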